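A: The bonds to name in `COC[C@@H:8]1[C:3](=O)[CH:9]=[C:6]1OC>>COC/[CH:8]=[C:6](\OC)[CH:9]=[C:3]=O` are these: C3-C8 breaks, C3-C9 rises to a double bond, C6-C8 rises to a double bond, and C9-C6 drops to a single bond.

B: And what carries what?

A: C3 holds the carbonyl oxygen, C6 a methoxy group and C8 a methoxymethyl group. The reactant is a ring of four carbons, and the product is an open chain with C3 in its ketene unit.

A: As drawn, from left to right, this step is an electrocyclic ring opening of a cyclobutenone to a vinylketene.

B: So there is one saddle point, but which number is its barrier? How high is it in bare electronic energy, what do the thermal terms do to it, and from which point is it counted?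

A: To start with, what follows is electronic energy at ωB97M-V/def2-TZVP on geometries from B3LYP-D3(BJ)/def2-SVP in the gas phase wherever nothing else is named, with each barrier counted from the reactant at its lowest located minimum. Counted that way, the molecule faces a 26.4 kcal/mol barrier in electronic energy above the reactant at its lowest located minimum at ωB97M-V/def2-TZVP//B3LYP-D3(BJ)/def2-SVP in the gas phase.

B: What comes of that once zero-point energy enters?

A: The calculation arrives at a 24.7 kcal/mol barrier in electronic energy with zero-point energy above the reactant at its lowest located minimum at ωB97M-V/def2-TZVP//B3LYP-D3(BJ)/def2-SVP in the gas phase.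

B: And enthalpy, the next kind along?

A: Here the molecule meets a 24.7 kcal/mol barrier in enthalpy above the reactant at its lowest located minimum at ωB97M-V/def2-TZVP//B3LYP-D3(BJ)/def2-SVP in the gas phase. Going from electronic energy to enthalpy at B3LYP-D3(BJ)/def2-SVP in the gas phase lowers the barrier, counted from the reactant at its lowest located minimum, by 1.7 kcal/mol.

B: Which kind comes next, and what is it, exactly?

A: The free energy of activation is the difference in Gibbs energy between the transition state and the reactant in their standard states, the quantity that enters the rate constant of the step.

B: What is its value for this molecule?

A: The computed value is a 24.7 kcal/mol barrier in free energy (harmonic, 1 atm) above the reactant at its lowest located minimum at ωB97M-V/def2-TZVP//B3LYP-D3(BJ)/def2-SVP in the gas phase. Going from electronic energy to free energy (harmonic, 1 atm) at B3LYP-D3(BJ)/def2-SVP in the gas phase lowers the barrier, counted from the reactant at its lowest located minimum, by 1.8 kcal/mol.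

B: What happens when the low modes get their own treatment?

A: That treatment brings a 24.8 kcal/mol barrier in free energy (low modes after Grimme, 1 atm) above the reactant at its lowest located minimum at ωB97M-V/def2-TZVP//B3LYP-D3(BJ)/def2-SVP in the gas phase.

B: And the standard state, the last item on the way?

A: With harmonic modes, the molecule faces a 24.7 kcal/mol barrier in free energy (harmonic, 1 M) above the reactant at its lowest located minimum at ωB97M-V/def2-TZVP//B3LYP-D3(BJ)/def2-SVP in the gas phase. With the treated low modes, it faces a 24.8 kcal/mol barrier in free energy (low modes after Grimme, 1 M) above the reactant at its lowest located minimum at ωB97M-V/def2-TZVP//B3LYP-D3(BJ)/def2-SVP in the gas phase.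

B: From where is all this counted? This is one molecule, so no complex of two partners comes into it.

A: The minimum at the reactant end of the path is a starting point of its own. From there the molecule faces a 26.9 kcal/mol barrier in electronic energy above the minimum at the reactant end of the path at ωB97M-V/def2-TZVP//B3LYP-D3(BJ)/def2-SVP in the gas phase.

B: Where does the step lead?

A: The step has a reaction energy of 6.5 kcal/mol in electronic energy between the minima at the two ends of the path at B3LYP-D3(BJ)/def2-SVP in the gas phase. It also has a reaction energy of 7.5 kcal/mol in electronic energy between the minima at the two ends of the path at ωB97M-V/def2-TZVP//B3LYP-D3(BJ)/def2-SVP in the gas phase.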